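The bonds to be made and broken are read from the labelled atoms of the reaction `COC(=O)[C:5](C)=[N+:9]=[N-:6].C1[CH:4]=[CH:8]1>>COC(=O)[C@:5]1(C)[N:9]=[N:6][C@@H:8]2C[C@H:4]12`. As drawn, from left to right, this step is a 1,3-dipolar cycloaddition of a diazo compound to an alkene. Two bonds form, C5-C4 and N6-C8, and each joins one end of the diazo unit to one carbon of the alkene. In the same step, C5-N9 drops to a single bond and C4-C8 drops to a single bond. N9-N6 is drawn as a double bond on both sides of the arrow.

In the diazo compound, the carbon C5 carries a methyl group and a methyl ester group, bears no hydrogen, and is doubly bonded to N9. N9 bears the formal positive charge and is doubly bonded to the terminal nitrogen N6, which bears the formal negative charge. The ester group takes no part in the bond changes as drawn. The alkene is cyclopropene, a three-membered ring of C4, C8 and one methylene carbon. C4 and C8 share the double bond, each bears one hydrogen, and the ring carries no substituent.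

New in the product is a five-membered ring of C5, N9, N6, C8 and C4, fused to the three-membered ring along C4-C8. C5 is now a quaternary carbon that bears the methyl group, the ester group, N9 and C4. C8 now bears N6, and C4 bears C5, while each keeps its hydrogen. The product carries no formal charge as drawn, and its configuration is defined at C5, C4 and C8.

On geometries from B3LYP-D3(BJ)/def2-SVP throughout: electronic energies in the gas phase, with barriers from the separated molecules. At M06-2X/def2-TZVP this step's barrier is 12.0 kcal/mol, at ωB97M-V/def2-TZVP 10.5 kcal/mol: a move by -1.5 kcal/mol. Eight of ten of the 633 steps of its class computed alike show a move between -2.0 kcal/mol and -0.9 kcal/mol, with a median of -1.5 kcal/mol: this step lies inside that span. Add the class's median to a barrier at M06-2X/def2-TZVP: in eight of ten or more of these steps the sum lay within 0.6 kcal/mol of the barrier at ωB97M-V/def2-TZVP; on a next step of the class allow for as much. Tried on this step: 10.5 kcal/mol expected, 10.5 kcal/mol found at ωB97M-V/def2-TZVP: off by 0.0 kcal/mol, inside the allowance.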